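How far along its path does the saddle point of this step lie, and where does that place the step among the others of its class?

At the reactant end of the path, before any bond has started to change, the two partners are the nitrone `C=[N+]([O-])c1ccccc1` and the alkyne `CC#CBr`. With labels on the reacting atoms, the step as drawn is `c1ccc([N+:5](=[CH2:2])[O-:3])cc1.C[C:1]#[C:9]Br>>C[C:1]1=[C:9](Br)[CH2:2][N:5](c2ccccc2)[O:3]1`. The step drawn here, read from left to right, is a 1,3-dipolar cycloaddition of a nitrone to an alkyne.

The nitrone offers three reacting atoms in a row: the methylene carbon C2, the nitrogen N5 and the oxygen O3. C2 bears two hydrogens and is drawn with a double bond to N5. N5 carries the formal positive charge and also the phenyl group, which makes that group a neighbour of both C2 and O3. O3 is bonded to N5 alone and carries the formal negative charge. The alkyne offers two reacting atoms, C1 and C9, joined by a triple bond. C1 bears a methyl group and C9 bears a bromine atom, so neither alkyne carbon has a hydrogen.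

Two bonds form. C2-C9 forms between the methylene carbon and the carbon that bears bromine. O3-C1 forms between the oxygen and the carbon that bears the methyl group. At the saddle point the reacting atoms C2, N5, O3, C1 and C9 form a ring of five atoms.

The drawn structures show two further changes. C2-N5 drops to a single bond, and C9-C1 drops to a double bond. N5-O3 is drawn as a single bond on both sides, and no bond breaks as drawn.

The product is `C[C:1]1=[C:9](Br)[CH2:2][N:5](c2ccccc2)[O:3]1`, a five-membered ring that runs O3, N5, C2, C9, C1 and closes on O3. Its one ring double bond joins C1 and C9. C1 keeps the methyl group and now also carries O3. C9 keeps the bromine atom and now also carries C2. C2 is still a methylene group, now standing between C9 and N5. N5 keeps the phenyl group and has three single bonds. The formal charges of the nitrone are gone, and every atom of the product is neutral as drawn.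

How far a bond has come means the share that it has made of its change in Wiberg bond order between the path's two ends; energies are electronic, at B3LYP-D3(BJ)/def2-SVP, in the gas phase, counted from the complex of the two partners. The step has a barrier of 13.3 kcal/mol and a reaction energy of -50.3 kcal/mol. The saddle point has C2-C9 at 2.22 Å (bond order 0.30) and O3-C1 at 2.28 Å (bond order 0.22). There the two forming bonds have come 26% of their way on the mean; in its class, 223 steps computed alike, the median is 31% and eight of ten lie between 28% and 33%: this step lies under the lower end of that span. Up to a reaction energy of -43.3 kcal/mol, their median, these steps make up the more downhill half, with saddle points at a median of 29%; the other half at 32%: in this class the bonds have come less far at the saddle points of the more downhill steps; this step is of the more downhill half. Its class beside two others computed alike, in the order of their median reaction energies; each gives that median and the median of how far the bonds have come at the saddle points: this step's class, 223 steps: -43.3 kcal/mol, 31%; a six-electron ring closure of a dienylketene to a cyclohexa-2,4-dienone, 94 steps: -28.2 kcal/mol, 28%; an azide-tetrazole ring closure, 382 steps: +0.9 kcal/mol, 36%. On a next step of this step's class allow for 3 points to either side of the class's median: eight of ten or more of its steps lie within that; less far the more downhill that next step is. At the more reliable ωB97M-V/def2-TZVP the median reaction energy for the azide-tetrazole ring closure would be about -5 kcal/mol in place of +0.9 kcal/mol, so over half of the steps counted for it are downhill, not uphill.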